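In `[N-:9]=[N+:5]=[O:3].CC(=O)N(C)C[C:7]#[CH:8]>>CC(=O)N(C)C[c:7]1[o:3][n:5][n:9][cH:8]1`, the bonds to be made are O3-C7 and N9-C8. As drawn, from left to right, this step is a 1,3-dipolar cycloaddition of nitrous oxide to an alkyne. Nitrous oxide, `[N-:9]=[N+:5]=[O:3]`, is an open chain of three atoms, N9, N5 and O3, with the formal positive charge on N5, the middle atom, and the formal negative charge on N9; its two ends, N9 and O3, are the atoms that take up new partners. The alkyne `[CH:8]#[C:7]CN(C)C(C)=O` has its triple bond between C7 and C8. C8 is the terminal carbon and bears one hydrogen. C7 bears a methylene group, which links it to an amide nitrogen that also carries a methyl group and an acetyl group. O3 bonds to C7, the substituted end of the alkyne, and N9 bonds to C8, the end with the hydrogen. O3-N5 drops to a single bond. The triple bond C7-C8 becomes a bond of the new ring. The product `CC(=O)N(C)C[c:7]1[cH:8][n:9][n:5][o:3]1` has a five-membered ring in the order O3, N5, N9, C8, C7 and carries no formal charge. Barriers are told in electronic energy, at B3LYP-D3(BJ)/def2-SVP; a solvent model enters by single points alone, on the geometries optimised in the gas phase; each barrier stands above the separated molecules. This step has a barrier of 21.8 kcal/mol in the gas phase and one of 23.6 kcal/mol in a conductor-like polarizable continuum model of acetonitrile; the shift with the change of medium is +1.8 kcal/mol. Taking the 99 counted steps of the class together, the barrier shifts by a median of +1.7 kcal/mol, in eight of ten steps by +1.3 kcal/mol to +2.3 kcal/mol; this step belongs to those counted and lies within that span. If a further step of this class is in question, its barrier in the gas phase plus 1.7 kcal/mol stands for the one in the conductor-like model of acetonitrile, plus or minus 0.6 kcal/mol (so far does the span reach from its median); the margin is as wide as the shift scatters in the class and says nothing of a model's accuracy. Worked through for this step, 21.8 kcal/mol plus 1.7 kcal/mol equals 23.5 kcal/mol, while the conductor-like model of acetonitrile gives 23.6 kcal/mol; the two lie 0.1 kcal/mol apart, inside the margin; with nothing added the gap would be 1.8 kcal/mol.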